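Student: How close can someone come to the transition state of this cycloaddition with nothing but the drawn structures?

The forecaster could see the two reactants, the product, the list of bonds that change, and the method to be used. It could see no energy, no length and no bond order. The whole reaction is `C[C:9]1=[CH:5][CH:1]=[CH:4]C1.O=C[C:2](Cl)=[CH2:7]>>C[C@:9]12C[C@H:4]([CH:1]=[CH:5]1)[C@:2](Cl)(C=O)[CH2:7]2`. To fix names, partner A is `C[C:9]1=[CH:5][CH:1]=[CH:4]C1`, which bears C1, C4, C5 and C9, and partner B is `[CH2:7]=[C:2](Cl)C=O`, which bears C2 and C7. In partner A a methyl group stands on C9, and the chain C9, C5, C1, C4 lies in a five-membered ring. In partner B the carbon C2 bears both the chlorine and the aldehyde group, while C7 is a plain methylene end. Two bonds form, C9-C7 and C4-C2, and the product is bicyclic.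

From these drawings the forecaster reasoned that the ring compound would supply the electrons and that the chlorinated enal would accept them. It thought that C7 would carry the largest share of the accepting orbital and that nothing would stand in its way. The bond at C7 was expected to be the tighter of the two contacts, although C9 bears the methyl group. The bond at C2 should be the longer one, the forecaster argued, since that carbon carries two substituents. The forecaster pictured both partners as still close to their starting shapes and expected only small changes in the bond orders, so the saddle point should come early. For the barrier, the forecaster assumed that the carbonyl and the chlorine would help, and it thought that bringing two molecules together would cost free energy.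

Now the geometry. At the saddle point the reacting atoms make a ring of six, in the endo arrangement, with the aldehyde carbonyl s-cis to the C2-C7 double bond, and the optimised structure has a C9-C7 distance of 2.02 Å at the transition state. The forecast of 2.15 Å for C9-C7 was 0.13 Å too long, which counts as a hit. The other contact comes out as a C4-C2 distance of 2.56 Å. For this bond, the forecast of 2.55 Å for C4-C2 was 0.01 Å too short, which counts as a hit.

How far have the two bonds come? A word on definitions is needed here: the charges are IAO charges and the bond orders are of Wiberg's kind, in the IAO basis, at B3LYP-D3(BJ)/def2-SVP. By that measure C9-C7 has made 50% of its change in bond order at the transition state, and C4-C2 has made 21% of its change in bond order. Beyond that, on average the two forming bonds stand at 36% of their change in bond order. On the position of the saddle point along the path, the blind forecast that the transition state would be early holds: the saddle point is early.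

The electrons can be followed as well: partner A has given up 0.22 e of charge at the transition state.

The height of the climb is left. One convention applies: what follows is free energy (harmonic, 1 M) at ωB97X-D/def2-TZVP on geometries from B3LYP-D3(BJ)/def2-SVP in the gas phase wherever nothing else is named, with each barrier counted from the separated molecules. The calculation finds a barrier of 26.5 kcal/mol in free energy (harmonic, 1 M) above the separated molecules at ωB97X-D/def2-TZVP//B3LYP-D3(BJ)/def2-SVP in the gas phase. The blind forecast of 22.0 kcal/mol for the barrier in free energy (harmonic, 1 M) above the separated molecules at ωB97X-D/def2-TZVP//B3LYP-D3(BJ)/def2-SVP in the gas phase was 4.5 kcal/mol too low.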